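How high is the barrier of the step `COC(=O)[N-:5][N+:6](C)=[CH2:7].CN(C)[CH:2]=[CH2:8]>>COC(=O)[N:5]1[N:6](C)[CH2:7][CH2:8][C@@H:2]1N(C)C`, and what do the two forming bonds and the transition state look like?

The forecaster saw the two structures, the bonds that change, the level and the medium; it saw no number of the calculation. Energies and distances along the path were closed to it. The step drawn here, read from left to right, is a 1,3-dipolar cycloaddition of an azomethine imine to an alkene. Partner A is `[CH2:7]=[N+:6](C)[N-:5]C(=O)OC`, which bears N5, N6 and C7, and partner B is `[CH2:8]=[CH:2]N(C)C`, which bears C2 and C8.

In partner A, N6 carries a methyl group and a formal positive charge and is double-bonded to the methylene end C7. N5 carries a formal negative charge and the ester group. In partner B, C2 carries the dimethylamino group and is double-bonded to the methylene end C8. Two bonds form, C7-C8 and N5-C2. C7-N6 and C8-C2 each drop to a single bond. The product is drawn with a five-membered ring.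

The forecaster reasoned that the filled orbital of partner B would meet the empty orbital of partner A. It expected the largest lobe of that empty orbital on C7. It expected first contact between C8 and C7, since the dimethylamino group should push electron density onto C8. The forecaster thought the N5-C2 linkage would close later. It argued that the ester group should make N5 a weaker nucleophile and so delay that bond further. The forecaster judged that so well matched a pair should have a small electronic barrier. It reasoned that the free-energy cost should come mainly from bringing the two molecules together and from freezing rotations of the methyl and ester groups. The forecaster expected one forming bond to be well along at the transition state and the other hardly begun. It expected a C7-C8 distance well short of the N5-C2 distance. It concluded that the transition state would be early, with a geometry remote from the ring-closed product.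

Height comes first. The level is ωB97M-V/def2-TZVP//B3LYP-D3(BJ)/def2-SVP in the gas phase, the energies are given in free energy (low modes after Grimme, 1 atm) and a barrier is counted from the separated molecules, unless something else is named. For this step the calculation gives a 16.4 kcal/mol barrier at ωB97M-V/def2-TZVP//B3LYP-D3(BJ)/def2-SVP in the gas phase, in free energy (low modes after Grimme, 1 atm), above the separated molecules. The blind forecast of 15.0 kcal/mol for the barrier in free energy (low modes after Grimme, 1 atm) above the separated molecules at ωB97M-V/def2-TZVP//B3LYP-D3(BJ)/def2-SVP in the gas phase turned out 1.4 kcal/mol too low, which counts as a hit. The step as a whole has a reaction energy of -28.4 kcal/mol at ωB97M-V/def2-TZVP//B3LYP-D3(BJ)/def2-SVP in the gas phase, in free energy (low modes after Grimme, 1 atm), between the separate, relaxed molecules of the two sides.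

Next comes the geometry. The optimised transition state has the exo shape and a single imaginary frequency of 216i cm-1. The carbon-carbon contact there is a C7-C8 distance of 2.27 Å at the transition state. The forecast of 2.05 Å for C7-C8 turned out 0.22 Å too short. The carbon-nitrogen contact measures an N5-C2 distance of 2.70 Å. The forecast of 2.80 Å for N5-C2 turned out 0.10 Å too long, which counts as a hit. The end of the path has a C7-C8 distance of 1.54 Å at the product end of the path and an N5-C2 distance of 1.50 Å.

Now the motion at the saddle point. C7-C8 makes up 90% of the stretching of the two forming bonds in the imaginary mode, and N5-C2 makes up 10% of the stretching of the two forming bonds in the imaginary mode.

Reaching this shape has a price for each partner. The calculation assigns 12.8 kcal/mol of electronic energy to distort partner A into its transition-state shape at B3LYP-D3(BJ)/def2-SVP in the gas phase. For the other side it assigns 4.0 kcal/mol of electronic energy to distort partner B into its transition-state shape at B3LYP-D3(BJ)/def2-SVP in the gas phase. Against these costs stands an electronic interaction energy of -20.8 kcal/mol between the two distorted partners at the transition state at B3LYP-D3(BJ)/def2-SVP in the gas phase.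

The last question concerns the look of the transition state. By bond order is meant the Wiberg bond order in the IAO basis, by charge the IAO charge, at B3LYP-D3(BJ)/def2-SVP. In these terms the transition state has C7-C8 with a bond order of 0.32 at the transition state and N5-C2 with a bond order of 0.09. The bonds drawn double in the partners stand as C7-N6 with a bond order of 1.46 and C8-C2 with a bond order of 1.50. C7-C8 stands at 29% of its change in bond order, and N5-C2 stands at 9% of its change in bond order. The two forming bonds have made 19% of their change in bond order on average. The blind forecast that the transition state would be early holds: this is an early transition state.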